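How close can someone who sees only the structures come to the barrier and the transition state of this step?

Let us go through it slowly, beginning with what the forecaster could see, and what not. The forecaster had the drawn structures, the bonds that change, the level and the medium, and what was being asked. It had no number of the calculation: no energy, no length, no bond order. So we should first look at the same drawing, `CC[N+:8](=[CH2:4])[O-:7].C1COC([C:6]#[CH:2])O1>>CC[N:8]1[CH2:4][CH:2]=[C:6](C2OCCO2)[O:7]1`.

The step drawn here, read from left to right, is a 1,3-dipolar cycloaddition of a nitrone to an alkyne. Partner A is `[CH2:4]=[N+:8]([O-:7])CC`, which bears C4, O7 and N8, and partner B is `[CH:2]#[C:6]C1OCCO1`, which bears C2 and C6.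

Read the drawing from the left. C4 is a methylene end, doubly bonded to N8. N8 carries a positive charge and an ethyl group, and O7, attached to N8, carries the negative charge. In partner B, C2 and C6 share a triple bond. C2 is the terminal carbon with its hydrogen, and C6 bears a five-membered ring with two oxygens in it. Two bonds form, C4-C2 and O7-C6, and they close a new five-membered ring of C4, C2, C6, O7 and N8. On the right, C4-N8 is drawn as a single bond and C2-C6 as a double bond.

Now follow the forecaster's thinking. The forecaster mistook the carbon C4 for the nucleophilic end, which in a nitrone is the oxygen, and so reasoned that C4 would drive C4-C2 ahead at the transition state. It reasoned that the ring on C6 would hinder approach and delay the bonding of O7. The forecaster expected O7-C6 to stand noticeably longer than C4-C2. The forecaster reasoned that both forming bonds would still be some way from their final lengths and that partner B would be only partly bent. The forecaster concluded that the transition state would be central. It reasoned that entropy loss and the stiffness of partner B would raise the barrier above the complex of the two partners.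

Turn now to the calculation. The path has a single stage, and its saddle point has a single imaginary frequency of 411i cm-1. Take the carbon-carbon bond to begin with: the optimised structure has C4-C2 measuring 2.18 Å at the transition state. The forecast of 2.15 Å for C4-C2 came out 0.03 Å too short, which counts as a hit. The carbon-oxygen bond comes next, with O7-C6 measuring 2.12 Å. The forecast of 2.35 Å for O7-C6 came out 0.23 Å too long. For scale, the ring of the product has C4-C2 measuring 1.51 Å at the product end of the path and O7-C6 measuring 1.36 Å. Then there is the motion over the saddle point: C4-C2 makes up 67% of the stretching of the two forming bonds in the imaginary mode, and O7-C6 makes up 33% of the stretching of the two forming bonds in the imaginary mode.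

How far have the bonds come at the saddle point? By bond order is meant the Wiberg bond order in the IAO basis, by charge the IAO charge, at B3LYP-D3(BJ)/def2-SVP. The two new bonds carry a bond order of 0.36 for C4-C2 at the transition state and a bond order of 0.30 for O7-C6. The bonds that the partners bring with them stand at a bond order of 1.40 for C4-N8, a bond order of 2.49 for C2-C6 and a bond order of 1.24 for N8-O7. Put as progress, C4-C2 stands at 35% of its change in bond order, and O7-C6 stands at 28% of its change in bond order. The same structure has a synchronicity of 0.89 at the transition state. The two forming bonds have made 31% of their change in bond order on average at the transition state. The blind forecast that the transition state would be central does not hold: the saddle point is early.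

The separate partners come next, starting with their frontier orbitals. The calculation places the HOMO of partner A at -6.1 eV at B3LYP-D3(BJ)/def2-SVP and the LUMO of partner A at -0.7 eV at B3LYP-D3(BJ)/def2-SVP. Beside them stand the HOMO of partner B at -7.3 eV at B3LYP-D3(BJ)/def2-SVP and the LUMO of partner B at 0.6 eV at B3LYP-D3(BJ)/def2-SVP. Across the two partners, the gap from the HOMO of partner A to the LUMO of partner B at B3LYP-D3(BJ)/def2-SVP, 6.7 eV, and the gap from the HOMO of partner B to the LUMO of partner A at B3LYP-D3(BJ)/def2-SVP, 6.6 eV, are about the same.

That leaves the energies. Here the level is M06-2X/def2-TZVP//B3LYP-D3(BJ)/def2-SVP in the gas phase, energies are told in free energy (low modes after Grimme, 1 atm) and a barrier is measured from the complex of the two partners, save where something else is named. The step as a whole carries a reaction energy that comes to -40.3 kcal/mol between the minima at the two ends of the path, in free energy (low modes after Grimme, 1 atm) at M06-2X/def2-TZVP//B3LYP-D3(BJ)/def2-SVP in the gas phase. For the climb to the saddle point, the calculation gives a barrier that comes to 18.8 kcal/mol above the complex of the two partners, in free energy (low modes after Grimme, 1 atm) at M06-2X/def2-TZVP//B3LYP-D3(BJ)/def2-SVP in the gas phase. The blind forecast of 23.0 kcal/mol for the barrier in free energy (low modes after Grimme, 1 atm) above the complex of the two partners at M06-2X/def2-TZVP//B3LYP-D3(BJ)/def2-SVP in the gas phase came out 4.2 kcal/mol too high.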